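`[CH:5]#[N+:1][O-:8].C[C:9]1=[CH:6]CCC1=O`

Let us put the bonds on the board. C5-C9 forms, and O8-C6 forms. Those are the two bonds that are new in the product. Inside the partners, C5-N1 drops to a double bond and C9-C6 drops to a single bond.

Now the molecules themselves. The three-atom partner is `[CH:5]#[N+:1][O-:8]`, a chain that runs from the carbon C5 through the positively charged N1 to the negatively charged O8. The other partner is `C[C:9]1=[CH:6]CCC1=O`, a ring of five carbons with a ketone in it. C9 carries the methyl group and sits next to the carbonyl carbon. C6 carries one hydrogen and is joined to a methylene group of the ring. The product is `C[C@@:9]12C(=O)CC[C@@H:6]1[O:8][N:1]=[CH:5]2`. In it C9 and C6 are shared by the old carbon ring and a new ring made of C5, N1, O8, C6 and C9, so the product is bicyclic, and C9 has become a carbon with four carbon neighbours.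

What do we want to know? How high is the climb? Where on the path does the top lie? How long are the two new bonds there, and how long are they at the end of the path? Does the path have one stage or several?

We need our conventions on the board, so that every number we write down has a meaning. For the energies, what follows is electronic energy at B3LYP-D3(BJ)/def2-SVP in the gas phase wherever nothing else is named, with each barrier counted from the complex of the two partners. For the bonds, by bond order is meant the Wiberg bond order in the IAO basis, by charge the IAO charge.

We start with the shape of the whole path, where the path has a single stage. The reacting atoms form a ring of five atoms at the saddle point. We walk from the reactant end and stop at the top, looking at the two gaps that have to close, from C5 to C9 and from O8 to C6. In the calculation, at 33% of the stretch of the path in which the bonds change the electronic energy at B3LYP-D3(BJ)/def2-SVP in the gas phase is 17.6 kcal/mol above the complex of the two partners, with C5-C9 at 2.18 Å (bond order 0.29), O8-C6 at 2.28 Å (0.25). As for the place of this point, judged by how far the bond changes have come, the transition state is early.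

That top is the number we asked for, and we write it down as a barrier of 17.6 kcal/mol in electronic energy above the complex of the two partners at B3LYP-D3(BJ)/def2-SVP in the gas phase. With single-point energies on the same geometries we get a barrier of 20.0 kcal/mol in electronic energy above the complex of the two partners at ωB97M-V/def2-TZVP//B3LYP-D3(BJ)/def2-SVP in the gas phase.

Each new bond has its own midpoint on the path. For the carbon-carbon bond, C5-C9 is half changed at 47% of the stretch of the path in which the bonds change. For the carbon-oxygen bond, O8-C6 is half changed at 53% of that stretch.

What remains is the product end. We look again at the same two distances, now as bonds of the new ring, and at the energy beside them. There, at 100% of the stretch of the path in which the bonds change the electronic energy at B3LYP-D3(BJ)/def2-SVP in the gas phase is 24.9 kcal/mol below the complex of the two partners, with C5-C9 at 1.54 Å (bond order 0.94), O8-C6 at 1.59 Å (0.85).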